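Bonds to make and break, read off `C/[N:5]=[CH:6]/[CH:1]=[CH:3]\[O:8][C:9](=O)C1CC1>>C[N:5](/[CH:6]=[CH:1]\[CH:3]=[O:8])[C:9](=O)C1CC1`: N5-C9 forms and O8-C9 breaks. The step drawn here, read from left to right, is a 1,5-shift of an acyl group from oxygen to nitrogen. The reactant is an enol ester with an imine at the far end of its carbon chain. N5 is the imine nitrogen; it carries a methyl group and is double-bonded to C6. C6 is joined to C1, and C1 is double-bonded to C3, with one hydrogen on each of these three carbons. O8 is the ester oxygen linking C3 to C9. C9 is the ester's carbonyl carbon, and its remaining substituent is a cyclopropyl group, a three-membered carbon ring attached directly to C9. The product is an amide and an aldehyde in one chain. Its nitrogen, N5, has three substituents: the methyl group, the cyclopropanecarbonyl group through C9, and the chain through C6. N5-C6 drops to a single bond, and C6-C1 rises to a double bond. C1-C3 drops to a single bond, and C3-O8 rises to a double bond, making C3 the aldehyde carbon. The level is B3LYP-D3(BJ)/def2-SVP throughout, and the kind of energy is electronic; barriers are heights above the reactant at its lowest located minimum; nothing was optimised in a solvent model: the gas-phase geometries are kept, and the energy in such a model is computed on them as they are. From the gas phase to a conductor-like polarizable continuum model of acetonitrile this step's barrier goes from 12.3 kcal/mol to 10.3 kcal/mol; that makes a shift of -2.0 kcal/mol. Taking the 155 counted steps of the class together, the median shift of the barrier is -1.8 kcal/mol; eight of ten lie between -2.9 kcal/mol and -0.5 kcal/mol; this step is one of the counted; it lies within that span. For a further step that belongs to this class, the class's rule gives that step's barrier in the conductor-like model of acetonitrile as the one in the gas phase less 1.8 kcal/mol; the margin that goes with the estimate is 1.3 kcal/mol, the farthest that the span runs from its median; the margin tells how well the one medium's barrier can stand in for the other's, nothing on the continuum model's accuracy; the margin of this class is larger than half of its median shift (1.3 kcal/mol against 1.8 kcal/mol): in eight of ten counted steps the barrier shifts the same way, by -2.9 kcal/mol at one end and -0.5 kcal/mol at the other. For the step at hand, 12.3 kcal/mol less 1.8 kcal/mol gives 10.5 kcal/mol, while the conductor-like model of acetonitrile gives 10.3 kcal/mol, and that leaves 0.2 kcal/mol, inside the margin; with nothing taken off the gap would be 2.0 kcal/mol.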